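`C/[N:9]=[N+:7](\C)[N-:6]C(=O)C(F)(F)F.C1C[CH:5]=[CH:8]O1`

The bonds to make are N9-C8 and N6-C5, and the drawing shows where they go: `C/[N:9]=[N+:7](\C)[N-:6]C(=O)C(F)(F)F.C1C[CH:5]=[CH:8]O1>>C[N:9]1[N:7](C)[N:6](C(=O)C(F)(F)F)[C@H:5]2CCO[C@@H:8]12`. The step drawn here, read from left to right, is a 1,3-dipolar cycloaddition of an azimine to an alkene. The azimine on the left is an open chain of three nitrogens, N9, N7 and N6. N9 carries a methyl group and is double-bonded to N7. N7 carries the second methyl group and a formal positive charge. N6, at the other end of the chain, carries a formal negative charge and a trifluoroacetyl group, attached through its carbonyl carbon. The alkene partner is `[CH:5]1=[CH:8]OCC1`, a five-membered ring of four carbons and one oxygen. Its double bond joins C8 and C5. C8 is bonded to the ring oxygen and C5 to a ring methylene group, and each of the two carries one hydrogen. No bond has to be cut outright on the way to the product, but two double bonds are gone: N9-N7 drops to a single bond, and C8-C5 drops to a single bond. The product, `C[N:9]1[C@@H:8]2OCC[C@@H:5]2[N:6](C(=O)C(F)(F)F)[N:7]1C`, is a single neutral molecule with two five-membered rings that share C5 and C8. The new ring holds N9, N7, N6, C5 and C8, three nitrogens in a row and two carbons. In this drawing N7 has three single bonds and no formal charge, and N6 has no formal charge either. C5 and C8 are both drawn as stereocentres, each with a defined configuration.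

Electronic energies in the gas phase are used throughout; each reaction energy is taken between the separate, relaxed molecules of the two sides; both levels are run on one set of geometries, from B3LYP-D3(BJ)/def2-SVP. This step's reaction energy reads -45.0 kcal/mol at M06-2X/def2-TZVP and -47.5 kcal/mol at ωB97M-V/def2-TZVP, a shift of -2.5 kcal/mol. For this class (232 counted steps), the median shift is -2.1 kcal/mol and eight of ten fall between -2.6 kcal/mol and -1.2 kcal/mol; this step, one of those counted, lies inside that span. For a further step in this class, the estimate of the reaction energy at ωB97M-V/def2-TZVP is the value at M06-2X/def2-TZVP less 2.1 kcal/mol, usually to within 0.9 kcal/mol, that span's farthest reach from its median; the margin tells how well the one level can stand in for the other in this class, not how accurate either is. This step by the rule: -45.0 kcal/mol less 2.1 kcal/mol comes to -47.1 kcal/mol; the calculation at ωB97M-V/def2-TZVP has -47.5 kcal/mol, a gap of 0.4 kcal/mol, inside the margin.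

How often such an estimate holds was counted on some computed cases of the class; for further cases it may hold less often.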